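We start at the reactant end of the path, at the left of this scheme: `C[CH:5]([C:4](=O)O)[CH2:1][O:9]O>>C[CH:5]=[CH2:1].O=[C:4](O)[O:9]O`. On the left we have one molecule, a carboxylic acid. Its carboxyl carbon is C4, and C4 sits on C5, which also carries a methyl group and a hydrogen. C5 is joined to the methylene carbon C1, and C1 holds the hydroperoxy group through O9. Reading along the chain, the four atoms that matter are O9, C1, C5 and C4, with O9 and C4 at the two ends of that run and no bond between them.

Now the right side, where we have two molecules. One is an alkene whose double bond lies between C5 and C1, with the methyl group still on C5. In the other, C4 keeps its carbonyl oxygen and its hydroxyl group and now carries O9, and the oxygen-oxygen link of the old hydroperoxy group is still in place. Comparing the two sides, we can list the work. C4-O9 is a new bond. C5-C4 breaks. C1-O9 breaks. C5-C1 rises to a double bond. The transition state has the reacting atoms in a ring of four atoms: C1, C5, C4 and O9.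

What do we want from the path? Where does the transition state lie? Do the bonds change together, or one after the other? And how high is the barrier?

Two conventions go on the board. What follows is electronic energy at B3LYP-D3(BJ)/def2-SVP in the gas phase wherever nothing else is named, with each barrier counted from the minimum at the reactant end of the path. Bond orders are Wiberg bond orders in the IAO basis and charges are IAO charges.

On the climb we stop to look at the two carbon partners of O9 and at C5-C4: 26% into the stretch of the path in which the bonds change, the electronic energy at B3LYP-D3(BJ)/def2-SVP in the gas phase stands at 35.8 kcal/mol above the minimum at the reactant end of the path; C4-O9 is 1.90 Å long (bond order 0.24), C5-C4 is 1.62 Å long (0.87), C1-O9 is 1.64 Å long (0.82).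

Now to the order of events. O9 is losing one carbon and gaining another: do these two changes at the same atom run together, or does one run ahead? Along the path C4-O9 and C1-O9 change together. In numbers, C4-O9 reaches half of its change at 52% of the stretch of the path in which the bonds change, and C1-O9 reaches half of its change at 53% of that stretch. And what of the carbon-carbon bond that has to break at C4? C5-C4 reaches half of its change at 58% of that stretch.

Where, then, does the top of the path stand among these changes? The transition state lies at 59% of that stretch, and judged by how far the bond changes have come, the transition state is central.

At that top we look at the same three bonds again, now in the ring: 59% into the stretch of the path in which the bonds change, the electronic energy at B3LYP-D3(BJ)/def2-SVP in the gas phase stands at 64.6 kcal/mol above the minimum at the reactant end of the path; C4-O9 is 1.63 Å long (bond order 0.61), C5-C4 is 1.96 Å long (0.45), C1-O9 is 1.95 Å long (0.37).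

The point at 59% of that stretch is not the path's end: its energy stands 53.7 kcal/mol above the minimum at the product end of the path. The step carries a reaction energy of 10.9 kcal/mol in electronic energy between the minima at the two ends of the path at B3LYP-D3(BJ)/def2-SVP in the gas phase.

How high, then, is the whole climb for this step? The calculation gives a 64.6 kcal/mol barrier in electronic energy above the minimum at the reactant end of the path at B3LYP-D3(BJ)/def2-SVP in the gas phase, and right beside it stands a 67.4 kcal/mol barrier in electronic energy above the minimum at the reactant end of the path at ωB97M-V/def2-TZVP//B3LYP-D3(BJ)/def2-SVP in the gas phase.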